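Let us start with what the forecaster could see: the structures, the bonds that change, the level, the medium and the questions put to it. It could see no number from the calculation. Everything it offers comes from reading the drawing, so let us draw the step on the board: `Fc1c(F)c(F)c(/[CH:9]=[CH:5]\[CH2:7][O:1][C:2]#[N:4])c(F)c1F>>Fc1c(F)c(F)c([C@H:9]([N:4]=[C:2]=[O:1])[CH:5]=[CH2:7])c(F)c1F`.

As drawn, from left to right, this step is a [3,3]-sigmatropic rearrangement of an allylic cyanate or thiocyanate to an isocyanate or isothiocyanate.

We read the reactant from the ring outward. C9 carries the pentafluorophenyl ring and is double-bonded to C5. C5 is joined to C7, the methylene end, and C7 holds O1. O1 is joined to C2, and C2 is triple-bonded to N4. In the product, C9 holds the isocyanate group through N4, and the double bond lies between C5 and C7. The N4-C9 bond forms and the O1-C7 bond breaks. C7-C5 rises to a double bond, C5-C9 drops to a single bond, N4-C2 drops from a triple to a double bond, and C2-O1 gains double-bond character. At the transition state the reacting atoms N4, C2, O1, C7, C5 and C9 form a ring of six atoms.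

Now the forecaster's reasoning, in its order. The forecaster reasoned that the step should be strongly downhill because the triple-bonded cyanate group would become a much more stable cumulated isocyanate. It expected the conjugation between ring and alkene to be lost, and that this loss should add to the cost of the bond at C9. The forecaster also reasoned that the electron-poor ring would tolerate partial negative character on C9, and that the transition state should pay no great penalty for it. The forecaster assumed that the unsubstituted C7 would let the oxygen depart easily. It reasoned that these effects should together set the height of the barrier. The O1-C7 bond should be clearly stretched at the saddle point and still be unbroken. The forecaster expected N4-C9 to stay the longer of the two, since it should form at the substituted, encumbered terminus. The forecaster concluded that so exothermic a step would have a central transition state.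

Now we turn to the calculation, and we fix our footing for the energies: the level is PBE0-D3(BJ)/def2-TZVP//B3LYP-D3(BJ)/def2-SVP in the gas phase, the energies are given in electronic energy and a barrier is counted from the minimum at the reactant end of the path, unless something else is named. How high is the climb? The calculation gives a barrier that comes to 18.0 kcal/mol above the minimum at the reactant end of the path, in electronic energy at PBE0-D3(BJ)/def2-TZVP//B3LYP-D3(BJ)/def2-SVP in the gas phase. The blind forecast of 24.0 kcal/mol for the barrier in electronic energy above the minimum at the reactant end of the path at PBE0-D3(BJ)/def2-TZVP//B3LYP-D3(BJ)/def2-SVP in the gas phase lies 6.0 kcal/mol over the calculated value. The step as a whole carries a -27.5 kcal/mol reaction energy between the minima at the two ends of the path, in electronic energy at PBE0-D3(BJ)/def2-TZVP//B3LYP-D3(BJ)/def2-SVP in the gas phase.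

Next we go to the board with the bond that breaks. The path opens with O1-C7 at 1.48 Å at the reactant end of the path, and the optimised saddle point has O1-C7 at 2.10 Å at the transition state. The forecast of 1.95 Å for O1-C7 is 0.15 Å shorter than the calculated value and counts as a hit.

Then the bond that forms. The path closes with N4-C9 at 1.44 Å at the product end of the path, and the transition state has N4-C9 at 2.47 Å at the transition state. The forecast of 2.20 Å for N4-C9 is 0.27 Å shorter than the calculated value.

How far has each bond come at that point? For this we turn to bond orders, and by bond order is meant the Wiberg bond order in the IAO basis, by charge the IAO charge, at B3LYP-D3(BJ)/def2-SVP. The two bonds in question stand at a bond order of 0.30 for O1-C7 at the transition state and a bond order of 0.16 for N4-C9. Around the oxygen and nitrogen end of the ring we find a bond order of 1.54 for C2-O1 and a bond order of 2.36 for N4-C2. Along the three carbons we find a bond order of 1.46 for C7-C5 and a bond order of 1.47 for C5-C9. In terms of progress, O1-C7 has made 65% of its change in bond order, and N4-C9 has made 17% of its change in bond order. At the transition state, N4-C9 is less advanced than O1-C7. On average the two forming and breaking bonds stand at 41% of their change in bond order at the transition state.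

As for the place of the transition state on the path, the blind forecast that the transition state would be central holds: the saddle point is central.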